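A forecaster working blind could see the structures of the step and the bonds that change, along with the level and the medium. It could see no number of the calculation, neither an energy nor a length. The reaction as drawn is `COC(=O)c1ccc([C:8]2=[C:9](C)[CH2:4]S[CH2:5]2)cc1>>COC(=O)c1ccc(-[c:8]2[c:9](C)[cH:4]s[cH:5]2)cc1.[H][H]`. As drawn, from left to right, this step is a loss of dihydrogen from a five-membered ring (a 1,4-elimination across the ring).

The ring of `COC(=O)c1ccc([C:8]2=[C:9](C)[CH2:4]S[CH2:5]2)cc1` holds five atoms: the sulfur, the two saturated carbons C4 and C5 on either side of it, and the two alkene carbons C8 and C9. C8 carries a benzene ring with a methyl ester in the para position, and C9 carries a methyl group. H4 leaves C4 and H5 leaves C5: H4-C4 and C5-H5 break, and H4-H5 forms. The drawing of `COC(=O)c1ccc(-[c:8]2[cH:5]s[cH:4][c:9]2C)cc1` has C4-C9 and C8-C5 as ring double bonds and C9-C8 as a single bond, and the second product is `[H][H]`.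

From these structures the forecaster reasoned that two strong carbon-hydrogen bonds would have to be weakened substantially before the new bond between the hydrogens and the product ring could pay anything back. It judged that the aryl group on C8 and the methyl group on C9 would change this only mildly, because both stood on the alkene carbons and the ester lay remote through the benzene ring. The forecaster concluded that the barrier would lie close to that of the bare ring. For the saddle point the forecaster pictured both carbon-hydrogen bonds stretched beyond their normal length, and it pictured the distance between the hydrogens already contracted to a little above that of free dihydrogen. It reasoned that breaking and making would have advanced about equally, and it concluded that the transition state would be central.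

Now the calculation. What follows is free energy (harmonic, 1 atm) at PBE0-D3(BJ)/def2-TZVP on geometries from B3LYP-D3(BJ)/def2-SVP in the gas phase, with each barrier counted from the reactant at its lowest located minimum, wherever nothing else is named. How high does the step climb? Level after level on the same structures (the saddle point and the minima on both sides, from B3LYP-D3(BJ)/def2-SVP), the barrier in free energy (harmonic, 1 atm) above the reactant at its lowest located minimum in the gas phase reads 55.4 kcal/mol at B3LYP-D3(BJ)/def2-SVP, 61.9 kcal/mol at B3LYP/6-31G(d), 59.5 kcal/mol at B3LYP-D3(BJ)/6-31G(d), 58.8 kcal/mol at ωB97M-V/def2-TZVP and 54.8 kcal/mol at PBE0-D3(BJ)/def2-TZVP. The blind forecast of 46.0 kcal/mol for the barrier in free energy (harmonic, 1 atm) above the reactant at its lowest located minimum at PBE0-D3(BJ)/def2-TZVP//B3LYP-D3(BJ)/def2-SVP in the gas phase proved 8.8 kcal/mol too low.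

Between the two sides of the step the calculation places a reaction energy of 2.9 kcal/mol between the separate, relaxed molecules of the two sides, in free energy (harmonic, 1 atm) at PBE0-D3(BJ)/def2-TZVP//B3LYP-D3(BJ)/def2-SVP in the gas phase. The barrier, counted from the reactant at its lowest located minimum, moves by 0.8 kcal/mol on the way from the gas phase into the SMD (solvation model based on density) continuum model of acetonitrile, at B3LYP-D3(BJ)/def2-SVP, in electronic energy: the two values count as about the same. The barrier, counted from the reactant at its lowest located minimum, moves by 0.7 kcal/mol on the way from the gas phase into the SMD (solvation model based on density) continuum model of toluene, at B3LYP-D3(BJ)/def2-SVP, in electronic energy: the two values count as about the same.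

The structure at the top of the barrier carries a single imaginary frequency of 1518i cm-1. Between the two hydrogens, the calculation has H4-H5 measuring 0.76 Å at the product end of the path, against H4-H5 measuring 1.03 Å at the transition state. The forecast of 0.95 Å for H4-H5 proved 0.08 Å too short, which counts as a hit.

On the carbon side, the bond to H4 starts from H4-C4 measuring 1.10 Å at the reactant end of the path and stands at H4-C4 measuring 1.55 Å at the transition state. The forecast of 1.45 Å for H4-C4 proved 0.10 Å too short, which counts as a hit. The second breaking bond has C5-H5 measuring 1.10 Å at the reactant end of the path and C5-H5 measuring 1.54 Å at the transition state. H4-C4 at the transition state, 1.55 Å, and C5-H5, 1.54 Å, are about the same.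

The imaginary mode shows how these motions share out. Of the stretching of the three forming and breaking bonds in the imaginary mode, H4-H5 makes up 49%. Of the stretching of the three forming and breaking bonds in the imaginary mode, H4-C4 makes up 26%, and of the stretching of the three forming and breaking bonds in the imaginary mode, C5-H5 makes up 25%.

How far have the bonds come at that point? The bond orders are of Wiberg's kind, in the IAO basis and the charges are IAO charges, at B3LYP-D3(BJ)/def2-SVP. The optimised saddle point has H4-H5 with a bond order of 0.44 at the transition state, H4-C4 with a bond order of 0.44 and C5-H5 with a bond order of 0.45. Inside the ring the calculation has C4-C9 with a bond order of 1.26, C8-C5 with a bond order of 1.23 and C9-C8 with a bond order of 1.51. One departing hydrogen carries 0.14 e on H4 at the reactant end of the path and 0.01 e on H4 at the transition state. Its partner carries 0.14 e on H5 at the reactant end of the path and 0.00 e on H5 at the transition state.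

Along the reaction coordinate, along the path the bonds change in one stage, and along the path H4-C4 and C5-H5 change together. At the transition state, H4-C4 and C5-H5 are about equally far along. The three forming and breaking bonds have made 50% of their change in bond order on average at the transition state. The blind forecast that the transition state would be central holds: the transition state is central.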